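`CC(C)(C)[C:4]([C-:3](C#N)[N+:6](C)=[CH2:7])=[O:9]`

A cyano group sits on C3, a tert-butyl group on C4 and a methyl group on N6 in the step as drawn: `CC(C)(C)[C:4]([C-:3](C#N)[N+:6](C)=[CH2:7])=[O:9]>>CC(C)(C)[C:4]1=[C:3](C#N)[N:6](C)[CH2:7][O:9]1`. As drawn, from left to right, this step is a ring closure of an acyl azomethine ylide to a 4-oxazoline.

What does the ylide look like around these atoms? C3 stands between N6 and C4 and bears the formal negative charge. N6 bears the formal positive charge and a double bond to C7, a methylene end with two hydrogens. C4 is a carbonyl carbon, with a double bond to O9, and O9 has no other partner.

What does the product look like? The product `C[N:6]1[CH2:7][O:9][C:4](C(C)(C)C)=[C:3]1C#N` is drawn without formal charges and has a ring through O9, C7, N6, C3 and C4. O9 now has two partners, and C7 is a ring methylene between N6 and O9.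

Which bond is new? C7-O9 forms and closes the ring. No pair of bonded atoms comes apart in the drawing.

What becomes of the double bonds? N6-C7 drops to a single bond. C4-O9 drops to a single bond. C3-C4 rises to a double bond, and this new double bond carries the cyano group at one end and the tert-butyl group at the other.

The two levels differ in how the energy is computed, not in the structures: the geometries are those of B3LYP-D3(BJ)/def2-SVP; by reaction energy is meant the difference between the reactant and the product, each at its lowest located minimum; all energies are electronic energies in the gas phase. This step's reaction energy reads -9.4 kcal/mol at M06-2X/def2-TZVP and -10.4 kcal/mol at ωB97M-V/def2-TZVP: the reaction energy shifts by -1.0 kcal/mol. In this class, with 55 steps counted, the median shift is -1.2 kcal/mol and eight of ten fall between -1.5 kcal/mol and -0.7 kcal/mol; this step, one of those counted, lies inside that span. For a further step in this class, take 1.2 kcal/mol off the value at M06-2X/def2-TZVP, and the result estimates that step's reaction energy at ωB97M-V/def2-TZVP, with a margin of 0.5 kcal/mol (how far that span reaches from its median); the margin tells how well the one level can stand in for the other in this class, not how accurate either is. For this step the rule yields -9.4 kcal/mol less 1.2 kcal/mol, that is -10.6 kcal/mol; the value computed at ωB97M-V/def2-TZVP is -10.4 kcal/mol, a gap of 0.2 kcal/mol, inside the margin; without the median shift the two values lie 1.0 kcal/mol apart.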